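`CC(C)C[C@@:1]1(C)[CH:4]=[CH:6][CH2:3][S:8]1(=O)=O>>CC(C)C/[C:1](C)=[CH:4]/[CH:6]=[CH2:3].O=[S:8]=O`

`CC(C)(C)[C@@:1]1(C)[CH:4]=[CH:6][CH2:3][S:8]1(=O)=O>>CC(C)(C)/[C:1](C)=[CH:4]/[CH:6]=[CH2:3].O=[S:8]=O`

Read from left to right, both reactions drawn here are of one class: each is a cheletropic loss of sulfur dioxide from a 3-sulfolene to a diene.

The isobutyl member and the tert-butyl member share one core: a five-membered ring of four carbons and one sulfur, with one carbon-carbon double bond in it. Going round the ring from the sulfur S8, you meet C1, C4, C6 and C3, and C3 closes back onto S8. S8 carries two oxygens, each by a double bond, and keeps both. C4-C6 is the ring double bond, and C3 is a plain methylene. C1 bears no hydrogen: besides S8 and C4, it holds a methyl group and one alkyl group.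

In both reactions C1-S8 and C3-S8 break, and no new bond joins atoms that were apart. C1-C4 rises to a double bond, C6-C3 rises to a double bond, and C4-C6 drops to a single bond. The products are sulfur dioxide and an open-chain diene running C1, C4, C6, C3, with C3 as its methylene end.

The one change is the alkyl group on C1: isobutyl, attached through its methylene carbon, in the isobutyl member; tert-butyl, attached through its central carbon, in the tert-butyl member. This group sits directly on an atom that loses a bond to S8, and it stays on C1 in the diene.

All barriers here are electronic energies from one level, B3LYP-D3(BJ)/def2-SVP; no lower barrier is named where the two lie within 1.0 kcal/mol; the energies in both media rest on the geometries optimised in the gas phase; for either member a barrier is the height above the reactant at its lowest located minimum.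

In the gas phase the calculation gives 22.5 kcal/mol for the isobutyl member and 19.7 kcal/mol for the tert-butyl member; the tert-butyl member's is the lower by 2.8 kcal/mol.

In a conductor-like polarizable continuum model of acetonitrile the barrier is 22.8 kcal/mol for the isobutyl member and 20.2 kcal/mol for the tert-butyl member: the two lie 2.6 kcal/mol apart, and the tert-butyl member has the lower barrier.

With the change of medium the isobutyl member's barrier moves by +0.3 kcal/mol and the tert-butyl member's by +0.5 kcal/mol: the gap (the tert-butyl member's barrier less the isobutyl member's) goes from -2.8 kcal/mol to -2.6 kcal/mol and so moves by 0.2 kcal/mol.

With 397 pairs of 293 reactions of this class counted, the sizes of the moves have these medians: 0.9 kcal/mol for a barrier, 0.7 kcal/mol for a gap; for eight of ten gaps the move is 1.5 kcal/mol or less; the order that is called in the gas phase, in 225 pairs, stands in the conductor-like model of acetonitrile in 173, is turned round in 1 and is too close to call in 51; this pair is one of those counted.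

With a further pair of the class in view, the gap in the conductor-like model of acetonitrile is usually found within 1.5 kcal/mol of the gap in the gas phase; against a gap's 0.7 kcal/mol, a barrier's own median move is 0.9 kcal/mol: more, but not twice as much; what is counted is how the change of medium carries through a pair, not the error of the continuum model.

With 0.2 kcal/mol, the move of this pair's gap lies within the 1.5 kcal/mol that eight of ten keep; and the order stands: the lower barrier is the tert-butyl member's in the gas phase and in the conductor-like model of acetonitrile.

How often such an estimate holds was counted on some computed cases of the class; for further cases it may hold less often.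

With the geometries unchanged, a better level, ωB97M-V/def2-TZVP, gives gas-phase barriers of 36.0 kcal/mol for the isobutyl member and 33.1 kcal/mol for the tert-butyl member.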